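On the board we have `C[Si](C)(C)[N:1]=[N+:9]=[N-:2].Fc1cccc([C:7]#[CH:8])c1>>C[Si](C)(C)[n:1]1[n:9][n:2][cH:8][c:7]1-c1cccc(F)c1`, and we start with what sits on the reacting atoms. N1 carries the trimethylsilyl group, N9 is the central nitrogen, and N2 is the bare terminal nitrogen of the azide. On the alkyne, C7 carries the phenyl ring with its fluorine in the meta position, and C8 carries a hydrogen. Two bonds form, N1-C7 and N2-C8. We can see at once that the product has its silyl group and its aryl ring on neighbouring ring atoms.

The step drawn here, read from left to right, is a 1,3-dipolar cycloaddition of an azide to an alkyne.

What should we look for from these structures alone? The forecaster reasoned that the azide would have to bend and the alkyne would have to lose its linearity. It expected the silyl group and the aryl ring to push the barrier up when they meet at this bond. It thought the meta fluorine would lower the barrier slightly. The silyl group should also help a little, by the same reasoning. The forecaster reasoned that the reaction would release energy because two pi bonds would be traded for two sigma bonds and a new ring would be created. It expected the silyl group and the aryl ring to temper that gain somewhat.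

To fix our terms, unless something else is named, an energy here is an electronic energy at ωB97M-V/def2-TZVP on geometries from B3LYP-D3(BJ)/def2-SVP in the gas phase and a barrier is counted from the separated molecules.

For the saddle point, the calculation arrives at a 20.5 kcal/mol barrier at ωB97M-V/def2-TZVP//B3LYP-D3(BJ)/def2-SVP in the gas phase, in electronic energy, above the separated molecules.

The blind forecast of 27.0 kcal/mol for the barrier in electronic energy above the separated molecules at ωB97M-V/def2-TZVP//B3LYP-D3(BJ)/def2-SVP in the gas phase turned out 6.5 kcal/mol too high.

Now we walk through the kinds of energy. With the zero-point term in place, we write a 21.3 kcal/mol barrier at ωB97M-V/def2-TZVP//B3LYP-D3(BJ)/def2-SVP in the gas phase, in electronic energy with zero-point energy, above the separated molecules. Next on the board stands a 20.9 kcal/mol barrier at ωB97M-V/def2-TZVP//B3LYP-D3(BJ)/def2-SVP in the gas phase, in enthalpy, above the separated molecules. The free energy enters with a 34.9 kcal/mol barrier at ωB97M-V/def2-TZVP//B3LYP-D3(BJ)/def2-SVP in the gas phase, in free energy (harmonic, 1 atm), above the separated molecules. Our treatment of the low modes gives a 35.8 kcal/mol barrier at ωB97M-V/def2-TZVP//B3LYP-D3(BJ)/def2-SVP in the gas phase, in free energy (low modes after Grimme, 1 atm), above the separated molecules.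

For dissolved molecules, the standard state of a free energy is the agreed concentration at which each species is taken to stand.

On the molar scale we have a 33.0 kcal/mol barrier at ωB97M-V/def2-TZVP//B3LYP-D3(BJ)/def2-SVP in the gas phase, in free energy (harmonic, 1 M), above the separated molecules. The low-mode version of it is a 33.9 kcal/mol barrier at ωB97M-V/def2-TZVP//B3LYP-D3(BJ)/def2-SVP in the gas phase, in free energy (low modes after Grimme, 1 M), above the separated molecules.

Now we shift our zero to the minimum at the reactant end of the path. That choice gives a 26.5 kcal/mol barrier at ωB97M-V/def2-TZVP//B3LYP-D3(BJ)/def2-SVP in the gas phase, in electronic energy, above the complex of the two partners. Its free-energy counterpart is a 27.6 kcal/mol barrier at ωB97M-V/def2-TZVP//B3LYP-D3(BJ)/def2-SVP in the gas phase, in free energy (low modes after Grimme, 1 atm), above the complex of the two partners.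

Where does the step lead? The geometry level shows a reaction energy of -57.1 kcal/mol at B3LYP-D3(BJ)/def2-SVP in the gas phase, in electronic energy, between the minima at the two ends of the path. The path ends with a reaction energy of -60.2 kcal/mol at ωB97M-V/def2-TZVP//B3LYP-D3(BJ)/def2-SVP in the gas phase, in electronic energy, between the minima at the two ends of the path. The separated sides show a reaction energy of -66.2 kcal/mol at ωB97M-V/def2-TZVP//B3LYP-D3(BJ)/def2-SVP in the gas phase, in electronic energy, between the separate, relaxed molecules of the two sides.

The blind forecast of -50.0 kcal/mol for the reaction energy in electronic energy between the separate, relaxed molecules of the two sides at ωB97M-V/def2-TZVP//B3LYP-D3(BJ)/def2-SVP in the gas phase turned out 16.2 kcal/mol too high.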